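Every bond stays in place across this step, from the fused triazole and pyridine rings through the sulfur link to the dichlorophenyl ring, and start and end share one drawing: `c1cn2[c:3](nnc2c(c1)CSc1c(cccc1Cl)Cl)[CH:5]1[CH2:4][CH2:1][CH2:6][CH2:2][CH2:7]1`

What moves? The motion is a cyclohexane ring passing out of its chair. Its atoms run C5-C7-C2-C6-C1-C4, and C5 carries C3 of the triazole ring. C3 on C5 is axial in the starting chair. A chair lies at the start and a twist-boat at the end. A neural network potential named OrbMol v2 supplied both geometries and energies.

The forecaster took the ring to start from the poorer chair, with the flat fused group on C5 pressing toward the axial hydrogens on C1 and C2. It reasoned that the pyridine hydrogen beside the fused nitrogen made the group bulky along one edge, and that rotation of the group limited this contact without removing all the strain. Leaving the chair carried the group toward a pseudo-equatorial place, which it judged to release part of that starting strain along the way. It took the parent cyclohexane as its yardstick and trimmed both the barrier and the twist-boat energy from the parent values, with more relief in the twist-boat than at the barrier, where torsional strain still ruled and C5 was perhaps partly flattened. It set the sulfur-linked dichlorophenyl arm aside as a spectator, and it saw little change at C3, where C5 keeps its hydrogen and the aromatic group can hold its rotation.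

What does it cost to leave the chair? The zero is the starting minimum, in gas-phase electronic energy, save where noted. The ring crosses a barrier of 10.8 kcal/mol in electronic energy. The barrier belongs to one initial conformer. How did the forecast do here? For the barrier in electronic energy the forecast came to 9.6 kcal/mol, 1.2 kcal/mol too low. Add thermal terms and you get a free energy barrier of 11.0 kcal/mol at 298 K (low modes after Grimme). Where does the step end? The end lies 4.8 kcal/mol above the start in electronic energy. On the end minus the start in electronic energy the forecaster named 4.0 kcal/mol, which is 0.8 kcal/mol too low. The free energy of the step at 298 K comes to 4.7 kcal/mol. The twist-boat then faces a barrier of 6.0 kcal/mol in electronic energy for the way back. How far does the ring travel? The ring's puckering amplitude moves from 0.56 Å through 0.59 Å at the top of the barrier to 0.80 Å. The potential stands in for ωB97M-V/def2-TZVPD. Whether this chair is the lower of the two was not computed. The opposite chair lies beyond this step and was left out.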